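`C[C:8](C)=[N+:2](CC#N)[B-:3](F)(F)[CH2:6][CH:7]=[CH2:1]`

The two reactions differ in one group: on N2, the cyanomethyl member `C=CC[B-](F)(F)[N+](CC#N)=C(C)C` carries a cyanomethyl group where the methyl member `C=CC[B-](F)(F)[N+](C)=C(C)C` carries a methyl group. All other atoms are alike. The step, drawn for the cyanomethyl member, is `C[C:8](C)=[N+:2](CC#N)[B-:3](F)(F)[CH2:6][CH:7]=[CH2:1]>>C[C:8](C)([CH2:1][CH:7]=[CH2:6])[N:2](CC#N)[B:3](F)F`. The methyl member is drawn the same way, with its methyl group on N2.

Read from the drawing, C1-C8 forms and C6-B3 breaks, within a ring of six atoms: C1, C7, C6, B3, N2 and C8. In the same step, N2-C8 drops to a single bond, C1-C7 drops to a single bond and C7-C6 rises to a double bond. The three-carbon chain thus leaves B3 through C6 and is joined to C8 through its other end, C1. N2 carries a formal positive charge and B3 a formal negative charge in each reactant; each product is drawn without these charges.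

The group that varies sits on N2, which belongs to neither of the two bonds that form and break. N2 is bonded directly to C8, where a bond forms, and to B3, where a bond breaks. What does exchanging this group do to the barrier? At the saddle point, does the exchange reach C1-C8, C6-B3 or both? And where does each step end?

The energies come first. In what follows, the level is ωB97M-V/def2-TZVP//B3LYP-D3(BJ)/def2-SVP in the gas phase, the energies are given in electronic energy and a barrier is counted from the reactant at its lowest located minimum, unless something else is named. Setting the two groups side by side, from the methyl member to the cyanomethyl member the barrier in electronic energy above the reactant at its lowest located minimum at ωB97M-V/def2-TZVP//B3LYP-D3(BJ)/def2-SVP in the gas phase goes down by 3.2 kcal/mol, from 14.8 kcal/mol to 11.6 kcal/mol.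

Next come the two saddle points, with their bonds taken one at a time. The optimised structures have 2.06 Å for C1-C8 and 1.86 Å for C6-B3 at the transition state of the methyl member, and 2.09 Å for C1-C8 and 1.80 Å for C6-B3 at the transition state of the cyanomethyl member. To follow the bonds beyond their lengths, a measure of their change is needed: by bond order is meant the Wiberg bond order in the IAO basis, at B3LYP-D3(BJ)/def2-SVP.

How do the two members compare at C1-C8, the bond forming at C8? The two members are about the same in the C1-C8 distance and the share of its change in bond order that C1-C8 has made, all at the transition state. And at C6-B3, the bond breaking at B3? In length, C6-B3 at the transition state of the cyanomethyl member, 1.80 Å, is shorter than that bond at the transition state of the methyl member, 1.86 Å. In bond order, the share of its change in bond order that C6-B3 has made at the transition state of the cyanomethyl member, 32%, is smaller than that at the transition state of the methyl member, 38%.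

The products remain: `[CH2:6]=[CH:7][CH2:1][C:8](C)(C)[N:2](CC#N)[B:3](F)F` and `[CH2:6]=[CH:7][CH2:1][C:8](C)(C)[N:2](C)[B:3](F)F`. Each holds the new bond C1-C8, and in each B3 has three bonds. For the whole step, the reaction energy in electronic energy between the reactant and the product, each at its lowest located minimum at ωB97M-V/def2-TZVP//B3LYP-D3(BJ)/def2-SVP in the gas phase for the cyanomethyl member, -18.0 kcal/mol, is lower than that for the methyl member, -14.8 kcal/mol.

A second pair of barriers can be set beside the first: the barrier in electronic energy above the reactant at its lowest located minimum at B3LYP-D3(BJ)/def2-SVP in the gas phase for the methyl member, 11.4 kcal/mol, is higher than that for the cyanomethyl member, 8.3 kcal/mol.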